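Take the bonds by their labels in `COC(=O)[C:6]1=[C:8](OC)[C@@H:1]2CC[C@H:5]1[C:7]2=[O:3]>>COC(=O)[C:6]1=[CH:5]CC[CH:1]=[C:8]1OC.[C-:7]#[O+:3]`: C1-C7 and C5-C7 break, C1-C8 and C6-C5 rise to double bonds, C8-C6 drops to a single bond, and C7-O3 goes from the double bond drawn for a ketone to the triple bond drawn for carbon monoxide.

The step drawn here, read from left to right, is a cheletropic loss of carbon monoxide from a cyclic ketone to a diene.

Anyone drawing arrows for this has six bonds to keep track of, and C7 is the atom shared by the two that break. The starting material, `COC(=O)[C:6]1=[C:8](OC)[C@@H:1]2CC[C@H:5]1[C:7]2=[O:3]`, is a bridged bicyclic ketone with seven ring carbons. Its bridgehead carbons, C1 and C5, each carry one hydrogen, and three bridges link them. One bridge is the carbonyl carbon C7 alone, with O3 double-bonded to it and nothing else attached. A second bridge is a pair of methylene groups, and no bond change touches the bond between them. The third bridge is the alkene, C8 and C6, and each of its carbons carries a substituent: C8 has a methoxy group, attached through oxygen, and C6 has a methyl ester, attached through the ester's carbonyl carbon.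

Now look at what stands beside the breaking bonds. C8 is bonded to C1, and C6 is bonded to C5. So the bridgehead end of C1-C7 has the methoxy-bearing carbon as its neighbour, and the bridgehead end of C5-C7 has the ester-bearing carbon as its neighbour. Each bridgehead also has one methylene group beside it.

On the right-hand side, C1, C8, C6, C5 and the two methylene groups make up the six-membered ring of the diene `COC(=O)[C:6]1=[CH:5]CC[CH:1]=[C:8]1OC`. C1 and C5 are the end carbons of the diene, each still with its one hydrogen. C8 and C6 are its inner carbons, still carrying the methoxy group and the methyl ester. C7 and O3 leave as `[C-]#[O+]`. Every change here is the loss of a bond or a change of order between atoms already bonded to each other, and no new bond joins atoms that started apart. One molecule goes in and two come out.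

At B3LYP-D3(BJ)/def2-SVP in the gas phase: electronic energies, counted from the minimum at the reactant end of the path; a bond's progress is the share made of its change in Wiberg bond order between the path's two ends. 35.8 kcal/mol up to the saddle point, +9.0 kcal/mol from end to end of the path. The saddle point has C1-C7 at 2.26 Å (bond order 0.31) and C5-C7 at 2.00 Å (bond order 0.45). At the saddle point the two breaking bonds have come 59% of their way on the mean; its class, 333 steps computed alike, has a median of 58%, with eight of ten from 56% to 60%: this step lies at the upper edge of that span, within a point of its end. Up to a reaction energy of +28.4 kcal/mol, their median, these steps make up the less uphill half, with saddle points at a median of 57%; the other half at 58%: within a point of each other: in this class the two halves do not part; this step is of the less uphill half. Beside two other classes computed alike, from the most downhill on, each with its median reaction energy and the median of how far the bonds have come at its saddle points: 120 steps of the kind an epoxidation of an alkene by a peracid (the Prilezhaev reaction): -52.6 kcal/mol, 28%; 251 steps of the kind a [2+2] cycloaddition of two ketenes to a 4-alkylidene beta-lactone (the diketene type): -30.8 kcal/mol, 33%; this step's own class, 333 steps: +28.4 kcal/mol, 58%. A next step of this step's class has 2 points to allow for around the class's median: eight of ten or more of its steps keep within that.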